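Take the drawing and read off what sits at the reacting atoms: `C[N@@+:1](c1cc(F)cc(F)c1)([CH2:2][C:8]#[CH:5])[O-:9]>>C[N:1](c1cc(F)cc(F)c1)[O:9][CH:5]=[C:8]=[CH2:2]`. The step drawn here, read from left to right, is a [2,3] shift of propargylamine N-oxides to O-allenyl hydroxylamines. What do you see on N1? Four substituents: a methyl group, a phenyl ring with fluorine at both meta positions, the oxygen O9 and the methylene carbon C2, with a formal positive charge on N1 and a formal negative charge on O9. And what sits next to C2? That is C8, the inner carbon of the alkyne, joined by a triple bond to C5, the terminal carbon, which carries one hydrogen. Which bonds have to change? C2-N1 breaks, and C5-O9 forms, between the oxide oxygen and the alkyne end. That leaves the three carbons to be redrawn: C8-C2 rises to a double bond, and C5-C8 goes from triple to double. What do you have on the right? N1 is neutral, with the methyl group, the aryl ring and O9 on it. O9 is neutral too, and links N1 to C5. C5 bears O9 and one hydrogen, C8 is the central carbon of the allene, and C2 is its methylene end. One level serves throughout, B3LYP-D3(BJ)/def2-SVP, and the energies are electronic; the structures are the gas-phase ones throughout, and a solvent model is laid on them in single-point calculations; as its zero a barrier has the reactant at its lowest located minimum. For this step a barrier of 12.1 kcal/mol in the gas phase stands beside one of 13.3 kcal/mol in a conductor-like polarizable continuum model of toluene, a shift of +1.2 kcal/mol with the change of medium. Among the steps counted for the class, 36 in all, the median shift of the barrier is +1.6 kcal/mol; eight of ten lie between +1.1 kcal/mol and +2.5 kcal/mol; this step, itself counted, lies within that span. Should a further step of the class come up, its barrier in the gas phase plus 1.6 kcal/mol stands for the one in the conductor-like model of toluene, in most cases within 0.9 kcal/mol (so far does the span reach from its median); the margin takes up the spread of the shift: how near a continuum model comes to a real solvent is another matter; with 0.9 kcal/mol of margin on 1.6 kcal/mol, eight cases of ten share the sign of the shift, while its size runs from +1.1 kcal/mol to +2.5 kcal/mol: which way is settled, how far is not. For the step at hand, 12.1 kcal/mol plus 1.6 kcal/mol gives 13.7 kcal/mol, and the calculation in the conductor-like model of toluene has 13.3 kcal/mol; the gap, 0.4 kcal/mol, lies inside the margin; the barrier in the gas phase, left as it is, lies 1.2 kcal/mol from the value computed in the conductor-like model of toluene.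

How often such an estimate holds was counted on some computed cases of the class; for further cases it may hold less often.

This step's gas-phase barrier is better taken from ωB97M-V/def2-TZVP, which on the same geometries gives 21.8 kcal/mol.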